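`[CH3:8][OH:6].N#Cc1cccc([N:7]=[CH2:5])c1`

On the left of the drawing, C8 carries a hydroxyl oxygen, and C5 is doubly bonded to a nitrogen that bears a benzene ring: `[CH3:8][OH:6].N#Cc1cccc([N:7]=[CH2:5])c1>>[CH2:8]=[O:6].N#Cc1cccc([NH:7][CH3:5])c1`. The step drawn here, read from left to right, is an uncatalysed transfer of two hydrogens from an alcohol to an imine. The alcohol is methanol, `[CH3:8][OH:6]`: C8 holds three hydrogens, H8 among them, and O6 holds H6. The imine, `[CH2:5]=[N:7]c1cccc(C#N)c1`, has a methylene end at C5, with two hydrogens and the double bond to N7. N7 has no hydrogen; its other bond goes to the benzene ring, which has a cyano group meta to N7. On the right stand formaldehyde, `[CH2:8]=[O:6]`, and the secondary amine `[CH3:5][NH:7]c1cccc(C#N)c1`. H8 passes from C8 to C5: H8-C5 forms and H8-C8 breaks. H6 passes from O6 to N7: H6-N7 forms and O6-H6 breaks. C8-O6 rises to a double bond, and C5-N7 drops to a single bond. In formaldehyde, C8 has two hydrogens and O6 has none. In the amine, C5 is a methyl group with three hydrogens, and N7 holds the former H6, C5 and the ring. The comparison is of electronic energies in the gas phase; one set of geometries, optimised at B3LYP-D3(BJ)/def2-SVP, serves both levels; by reaction energy is meant the difference between the separate, relaxed molecules of the two sides. For this step the calculation gives a reaction energy of -10.5 kcal/mol at B3LYP-D3(BJ)/def2-SVP and of -7.2 kcal/mol at ωB97M-V/def2-TZVP; the shift is +3.3 kcal/mol. Among the 168 steps counted for this class, the median shift is +1.7 kcal/mol and eight of ten fall between +0.2 kcal/mol and +2.8 kcal/mol; this step, one of those counted, lies over that span. With a further step of this class in hand, the reaction energy at ωB97M-V/def2-TZVP is estimated as the one at B3LYP-D3(BJ)/def2-SVP plus 1.7 kcal/mol, with a margin of 1.5 kcal/mol (how far the span above reaches from its median); what the margin covers is the shift's spread among the counted steps, not the error of either level. Worked on this step, -10.5 kcal/mol plus 1.7 kcal/mol makes -8.8 kcal/mol, where ωB97M-V/def2-TZVP gives -7.2 kcal/mol; the difference, 1.6 kcal/mol, is outside the margin.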